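Here is the step, and for now you see exactly what the forecaster saw: `CO[Si](OC)(OC)[c:6]1[n:7][n:9][cH:2][n:10][n:5]1.N#C[CH:1]=[CH2:4]>>CO[Si](OC)(OC)[C@@:6]12[N:7]=[N:9][C@@H:2]([N:10]=[N:5]1)[CH2:4][C@@H:1]2C#N`. The forecaster thought that a six-membered ring with four nitrogens would be a strongly electron-poor diene. As drawn, from left to right, this step is a Diels-Alder reaction of an azine with an alkene or allene. Let us name the players: partner A is `CO[Si](OC)(OC)[c:6]1[n:7][n:9][cH:2][n:10][n:5]1`, which bears C2, N5, C6, N7, N9 and N10, and partner B is `[CH2:4]=[CH:1]C#N`, which bears C1 and C4.

Read the drawing with me. C6 carries the silyl group with its three methoxy arms, C2 carries a hydrogen, C1 carries the cyano group and C4 is the methylene end. Two new carbon-carbon bonds must form, C6-C1 and C2-C4. The four ring nitrogens stay, as two nitrogen-nitrogen double bonds in the product, while the ring's carbon-nitrogen bonds and the C1-C4 double bond become single bonds.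

How high should the barrier be? The forecaster reasoned that the filled orbital of the alkene would have to meet the empty orbital of the ring. The forecaster argued that partner B would itself be electron-poor and that this pairing would be mismatched. It concluded that the barrier should stand above what a simple electron-rich alkene would give. The silyl group on C6 should help slightly by lowering the empty orbital of the ring a little.

And the two new bonds? The forecaster reasoned that the filled orbital of partner B would have its larger lobe on C4. C2-C4 should therefore be the more advanced bond. C6-C1 should lag and be clearly longer, since it would join the two more substituted centres. The forecaster pictured a central transition state between reactants and product. Both new bonds should still be long there.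

Now turn to the calculation. What does it find along the path? The path has a single stage. Before any energy, you need the convention: unless something else is named, barriers are counted from the separated molecules and given in electronic energy, in the gas phase, at ωB97M-V/def2-TZVP//B3LYP-D3(BJ)/def2-SVP. So how high is the barrier? Level after level on the same structures (the saddle point and the minima on both sides, from B3LYP-D3(BJ)/def2-SVP), the barrier in electronic energy above the separated molecules in the gas phase reads 6.8 kcal/mol at B3LYP-D3(BJ)/def2-SVP, 11.7 kcal/mol at B3LYP-D3(BJ)/def2-TZVP, 3.6 kcal/mol at PBE0-D3(BJ)/def2-SVP, 11.1 kcal/mol at ωB97X-D/def2-SVP and 12.7 kcal/mol at ωB97M-V/def2-TZVP. The blind forecast of 23.0 kcal/mol for the barrier in electronic energy above the separated molecules at ωB97M-V/def2-TZVP//B3LYP-D3(BJ)/def2-SVP in the gas phase was 10.3 kcal/mol too high.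

Where does the energy go? The calculation asks 20.0 kcal/mol of electronic energy to distort partner A into its transition-state shape at B3LYP-D3(BJ)/def2-SVP in the gas phase. Partner B needs 9.5 kcal/mol of electronic energy to distort partner B into its transition-state shape at B3LYP-D3(BJ)/def2-SVP in the gas phase. Against these costs stands an electronic interaction energy of -22.6 kcal/mol between the two distorted partners at the transition state at B3LYP-D3(BJ)/def2-SVP in the gas phase. The whole step carries a reaction energy that comes to -23.1 kcal/mol in electronic energy between the separate, relaxed molecules of the two sides at ωB97M-V/def2-TZVP//B3LYP-D3(BJ)/def2-SVP in the gas phase.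

What about the geometry? Take the bond at the silyl carbon: the optimised structure has C6-C1 measuring 2.26 Å at the transition state. The forecast of 2.45 Å for C6-C1 was 0.19 Å too long. On the other side of the ring you find C2-C4 measuring 2.02 Å. The forecast of 2.15 Å for C2-C4 was 0.13 Å too long, which counts as a hit.

How far have the bonds come? You need one more convention here: the bond orders are of Wiberg's kind, in the IAO basis, at B3LYP-D3(BJ)/def2-SVP. The two forming bonds carry C6-C1 with a bond order of 0.31 at the transition state and C2-C4 with a bond order of 0.45. C6-C1 has made 34% of its change in bond order, and C2-C4 has made 47% of its change in bond order. On average the two forming bonds stand at 40% of their change in bond order, with a synchronicity of 0.85 at the transition state. Now look at the two nitrogen-nitrogen bonds drawn double in the product. The ring there has N5-N10 with a bond order of 1.61 at the transition state and N7-N9 with a bond order of 1.62. The blind forecast that the transition state would be central holds: the transition state is central.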